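`C1[C@H]([C@@H]2CCN1C2)c1nc(N(C)C)c[n:3]c1.C=C[CH2:8][Br:2]`

Two bonds are on our board, N3-C8 and C8-Br2, and we write the step out in full: `C1[C@H]([C@@H]2CCN1C2)c1nc(N(C)C)c[n:3]c1.C=C[CH2:8][Br:2]>>C=C[CH2:8][n+:3]1cc([C@H]2[C@H]3CN(C2)CC3)nc(N(C)C)c1.[Br-:2]`. N3-C8 forms between a ring nitrogen of the substrate and the methylene carbon of the allyl bromide. C8-Br2 breaks, and Br2 leaves as bromide. In the product, N3 carries the allyl group and a formal positive charge, and the rest of the substrate stays as drawn. In kind, the step is a substitution of halide by the ring nitrogen of a pyridine-type ring.

One saddle point lies between these two sides, and we want its height. How high is it? In which kind of energy do we quote it, and what do we take as zero?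

We need a convention before we write any figure: barriers start from the separate molecules, in gas-phase electronic energy, unless noted. Both energies and geometries rest on a neural network potential named OrbMol v2. For our two molecules the computation gives a barrier that comes to 25.7 kcal/mol in electronic energy above the separated molecules. A single initial conformer stands behind the barrier.

Now we turn to the kind of energy, and the next one on our board is free energy. Its low modes need a word. In the treatment after Grimme, each vibration's entropy lies between that of a harmonic oscillator and that of a free rotor, the softer the vibration the closer to the rotor, while zero-point energy and enthalpy stay harmonic. What height does the saddle point take on this footing? We write down a barrier that comes to 39.0 kcal/mol in free energy (low modes treated after Grimme, 1 atm and 298 K) above the isolated molecules. Free energy instead of electronic energy raises the barrier from the separate molecules by 13.3 kcal/mol.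

Now the zero. The isolated molecules are one choice, and the minimum formed by the two partners is another. What does the second choice do to our figures? In electronic energy, the board now carries a barrier that comes to 29.1 kcal/mol in electronic energy above the two partners' complex. The electronic barrier is 3.4 kcal/mol higher from the partners' complex than from the separate molecules. In free energy, the saddle point carries a barrier that comes to 31.0 kcal/mol in free energy above the complex of both partners. The potential aims to copy ωB97M-V/def2-TZVPD.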